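Bonds to make and lose in `CC[CH:1]=[N+:5]=[N-:7].C[C:4](C(=O)C(F)(F)F)=[CH2:6]>>CC[C@@H:1]1[N:5]=[N:7][C@:4](C)(C(=O)C(F)(F)F)[CH2:6]1`: C1-C6 and N7-C4 form, while C1-N5 and C6-C4 each drop to a single bond. Notes on the partners, straight from the drawing. In `CC[CH:1]=[N+:5]=[N-:7]`, C1 carries the ethyl group and one hydrogen and is joined to N5, and N7 is the terminal nitrogen; N5 has the formal positive charge and N7 the formal negative one. In `C[C:4](C(=O)C(F)(F)F)=[CH2:6]`, C4 carries a methyl group and the trifluoroacetyl group, and C6 is the methylene end of the double bond. The carbonyl group stays as drawn on both sides of the arrow. In `CC[C@@H:1]1[N:5]=[N:7][C@:4](C)(C(=O)C(F)(F)F)[CH2:6]1` the formal charges are gone and the ring runs C1, N5, N7, C4, C6: five atoms, with N5 and N7 next to each other. C1 and C4 are its two stereocentres as drawn, C1 with the ethyl group, C4 with the methyl and trifluoroacetyl groups.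

The step drawn here, read from left to right, is a 1,3-dipolar cycloaddition of a diazo compound to an alkene.

Conventions for the rest of these notes: energies are given in electronic energy at B3LYP-D3(BJ)/def2-SVP in the gas phase, unless something else is named, and a barrier is counted from the complex of the two partners. For the bonds, the bond orders are of Wiberg's kind, in the IAO basis.

Now the path, read from the reactant end. The atoms to watch are the pairs C1 and C6, and N7 and C4: once 26% of the stretch of the path in which the bonds change lies behind, the electronic energy at B3LYP-D3(BJ)/def2-SVP in the gas phase has come to 6.8 kcal/mol above the complex of the two partners; C1-C6 measures 2.26 Å (bond order 0.28), N7-C4 measures 2.62 Å (0.11).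

Where does the transition state lie? 33% of the stretch of the path in which the bonds change lies before the transition state. How high is it? The calculation gives a barrier in electronic energy above the complex of the two partners at B3LYP-D3(BJ)/def2-SVP in the gas phase that comes to 7.3 kcal/mol. Beside it stands a barrier in electronic energy above the complex of the two partners at ωB97M-V/def2-TZVP//B3LYP-D3(BJ)/def2-SVP in the gas phase that comes to 9.1 kcal/mol. In the optimised structure of the transition state the reacting atoms form a ring of five atoms, and it is s-cis: the carbonyl group on C4 has its oxygen on the same side of its bond to C4 as the double bond C6-C4.

How far have the bond changes come at that point? Judged by how far the bond changes have come at the transition state, 28% on average (under 40% early, over 60% late), the transition state is early; the per cent of the stretch says where it lies on the way, which is another measure.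

Do C1-C6 and N7-C4 change together or one after the other? Along the path N7-C4 lags behind C1-C6. Along the stretch, C1-C6 has made half of its change by 38% of the stretch of the path in which the bonds change, and N7-C4 has made half of its change by 68% of that stretch.

Now the pairs C1 and C6, and N7 and C4, once more: once 100% of the stretch of the path in which the bonds change lies behind, the electronic energy at B3LYP-D3(BJ)/def2-SVP in the gas phase has come to 21.7 kcal/mol below the complex of the two partners; C1-C6 measures 1.55 Å (bond order 0.97), N7-C4 measures 1.65 Å (0.83).

The path goes on beyond the point at 100% of that stretch: the energy there is still 2.5 kcal/mol above the minimum at the product end of the path. The step comes out with a reaction energy of -24.2 kcal/mol in electronic energy between the minima at the two ends of the path at B3LYP-D3(BJ)/def2-SVP in the gas phase. For steps of this kind the more reliable ωB97M-V/def2-TZVP puts the reaction energy about 8 kcal/mol lower than B3LYP-D3(BJ)/def2-SVP does, which would make it about -32 kcal/mol for this step.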